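`CS[C:9](=[S:6])[O:7][CH2:8]/[CH:3]=[CH:5]/c1cccc([N+](=O)[O-])c1`

Six atoms form the ring in which the bonds change: S6, C9, O7, C8, C3 and C5. They belong to this reaction: `CS[C:9](=[S:6])[O:7][CH2:8]/[CH:3]=[CH:5]/c1cccc([N+](=O)[O-])c1>>CS[C:9]([S:6][C@H:5](c1cccc([N+](=O)[O-])c1)[CH:3]=[CH2:8])=[O:7]`. The step drawn here, read from left to right, is a [3,3] rearrangement of an O-allylic thiono compound to the S-allylic thiolo compound, drawn as one step.

Read the two sides atom by atom. S6-C5 forms and O7-C8 breaks. C9-O7 rises to a double bond, and S6-C9 drops to a single bond. C8-C3 rises to a double bond, and C3-C5 drops to a single bond. The sulfur-bound methyl group on C9 and the nitrophenyl ring on C5 lie outside the ring of change. At the saddle point these six atoms lie in a chair.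

That is one saddle point, but what has to be known before anyone quotes a barrier for it? How high does it lie? Counted from where? Does the figure stay put when the method changes, or when a surrounding medium is added?

The terms of the count come first: the level is ωB97M-V/def2-TZVP//B3LYP-D3(BJ)/def2-SVP in the gas phase, the energies are given in electronic energy and a barrier is counted from the reactant at its lowest located minimum, unless something else is named. On those terms the step faces a barrier of 29.2 kcal/mol at ωB97M-V/def2-TZVP//B3LYP-D3(BJ)/def2-SVP in the gas phase, in electronic energy, above the reactant at its lowest located minimum.

Is the lowest minimum of the reactant the point where the path itself begins? The path has a minimum of its own at its reactant end. Counted from there, the same saddle point stands at a barrier of 25.1 kcal/mol at ωB97M-V/def2-TZVP//B3LYP-D3(BJ)/def2-SVP in the gas phase, in electronic energy, above the minimum at the reactant end of the path.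

Next comes the method. A sceptic holds the geometries still and changes the energy calculation alone. On the geometries optimised at B3LYP-D3(BJ)/def2-SVP, the saddle point's and those of the minima on both sides, the barrier in electronic energy above the reactant at its lowest located minimum in the gas phase comes to 23.4 kcal/mol at B3LYP-D3(BJ)/def2-SVP, 29.1 kcal/mol at M06-2X/6-311+G(d,p), 30.2 kcal/mol at ωB97X-D/def2-TZVP and 29.2 kcal/mol at ωB97M-V/def2-TZVP.

How large is each move away from the level that supplied the geometries? Two of those moves can be stated directly. Going from B3LYP-D3(BJ)/def2-SVP to M06-2X/6-311+G(d,p)//B3LYP-D3(BJ)/def2-SVP, in electronic energy in the gas phase, raises the barrier, counted from the reactant at its lowest located minimum, by 5.7 kcal/mol. Likewise, going from B3LYP-D3(BJ)/def2-SVP to ωB97X-D/def2-TZVP//B3LYP-D3(BJ)/def2-SVP, in electronic energy in the gas phase, raises the barrier, counted from the reactant at its lowest located minimum, by 6.8 kcal/mol.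

Last come the surroundings. Does a continuum around the molecule move the count, and does the answer depend on the model? Take one solvent, treated by two models. At B3LYP-D3(BJ)/def2-SVP, in electronic energy, a conductor-like polarizable continuum model of acetonitrile in place of the gas phase lowers the barrier, counted from the reactant at its lowest located minimum, by 1.7 kcal/mol. At B3LYP-D3(BJ)/def2-SVP, in electronic energy, the SMD (solvation model based on density) continuum model of acetonitrile in place of the gas phase lowers the barrier, counted from the reactant at its lowest located minimum, by 1.1 kcal/mol.

Now take a second solvent, again treated by two models. At B3LYP-D3(BJ)/def2-SVP, in electronic energy, a conductor-like polarizable continuum model of toluene in place of the gas phase moves the barrier, counted from the reactant at its lowest located minimum, by 0.9 kcal/mol: the two values count as about the same. At B3LYP-D3(BJ)/def2-SVP, in electronic energy, the SMD (solvation model based on density) continuum model of toluene in place of the gas phase moves the barrier, counted from the reactant at its lowest located minimum, by 0.1 kcal/mol: the two values count as about the same.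

Where does the step lead, once the saddle point is passed? The step shows a -2.5 kcal/mol reaction energy at B3LYP-D3(BJ)/def2-SVP in the gas phase, in electronic energy, between the minima at the two ends of the path. It also shows a -5.1 kcal/mol reaction energy at ωB97M-V/def2-TZVP//B3LYP-D3(BJ)/def2-SVP in the gas phase, in electronic energy, between the minima at the two ends of the path.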